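In `CN(C)C(=O)[C:7]#[C:4][CH2:3][O:8][CH:5]=[CH2:1]>>CN(C)C(=O)[C:7]([CH2:1][CH:5]=[O:8])=[C:4]=[CH2:3]`, the bond to be made is C1-C7 and the bond to be broken is O8-C3. The step drawn here, read from left to right, is a propargyl Claisen-type [3,3]-sigmatropic rearrangement to an allene.

What is the reactant? The molecule `[CH2:1]=[CH:5][O:8][CH2:3][C:4]#[C:7]C(=O)N(C)C` is one open chain with no ring. O8 is an ether oxygen with two carbon neighbours. One is C5 of a vinyl group, whose other end is the methylene carbon C1. The other is the methylene carbon C3, which is joined to C4, and C4 is joined to C7 by a triple bond.

What sits at the reacting atoms? C7 bears the dimethylamide group through its carbonyl carbon, and the nitrogen of that group carries two methyl groups. C1 and C3 carry two hydrogens each, C5 carries one hydrogen, and C4 carries no hydrogen and no substituent.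

Which bonds change their order? C5-O8 rises to a double bond, and C3-C4 rises to a double bond. C1-C5 drops to a single bond, and the triple bond C4-C7 drops to a double bond.

Which atoms take part? At the saddle point the reacting atoms form a ring of six atoms, with C1, C5, O8, C3, C4 and C7 in that order around it.

What is new in the product? The molecule `[CH2:3]=[C:4]=[C:7]([CH2:1][CH:5]=[O:8])C(=O)N(C)C` is again an open chain. New in it are an aldehyde group at C5 and an allene running through C7, C4 and C3, with C3 as its methylene end. C7 now bears C1 beside the dimethylamide group.

The geometries come from B3LYP-D3(BJ)/def2-SVP; the barriers, electronic energies in the gas phase, count from the reactant at its lowest located minimum. The barrier of this step: 35.0 kcal/mol at M06-2X/def2-TZVP; 33.6 kcal/mol at ωB97M-V/def2-TZVP; the move, -1.4 kcal/mol. In its class, 112 steps computed alike, the same change comes to -1.2 kcal/mol in the median and to between -1.8 kcal/mol and -0.9 kcal/mol in eight of ten: this step lies inside that span. For a next step of this class computed alike: add the class's median to the barrier at M06-2X/def2-TZVP and allow for 0.6 kcal/mol: so near the sum came to the barrier at ωB97M-V/def2-TZVP in eight of ten or more of these steps. This step's own sum, 33.8 kcal/mol, misses its barrier at ωB97M-V/def2-TZVP by 0.2 kcal/mol: within the allowance.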